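Let us draw both reactions on the board and read them before we touch a number. The dipole is common to both: `[O-:6][N+:1]#[C:9]c1ccc(F)cc1`, a chain of C9, N1 and O6, with a fluorinated aryl ring on C9. N1 carries the positive formal charge and O6 the negative one. Across from it we write `C/[CH:8]=[CH:7]/C=O` for one reaction and `C/[CH:8]=[CH:7]/C` for the other. In each alkene, C8 and C7 are the two doubly bonded carbons, and C8 bears a methyl group. The one thing we vary is the group on C7: a formyl group in one member, a methyl group in the other. That group stands directly on a reacting atom. O6-C7 forms at that carbon, C9-C8 forms at its neighbour, C8-C7 drops to a single bond, and C9-N1 drops from a triple to a double bond. A ring of five atoms closes: C9, N1, O6, C7 and C8. We end at `C[C@@H]1C(c2ccc(F)cc2)=NO[C@H]1C=O` and `C[C@@H]1ON=C(c2ccc(F)cc2)[C@H]1C`.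

What should a formyl group do at that position? The forecaster mistakenly reasoned that the filled orbital of the dipole would be largest at C9, though in a nitrile oxide that orbital is largest at the oxygen, O6. It expected the empty orbital of the formyl alkene to be lowered and to be largest at C8. On that mistaken view of the dipole, the pairing should bring C9 onto C8. The forecaster thought the methyl groups of the other alkene would do nothing to lower its empty orbital. The forecaster expected the s-cis path of the formyl member to trim the gap somewhat. It expected the formyl member to have the lower barrier, and it guessed a definite size for the gap.

What follows is electronic energy at ωB97M-V/def2-TZVP on geometries from B3LYP-D3(BJ)/def2-SVP in the gas phase wherever nothing else is named, with each barrier counted from the separated molecules. The blind forecast that the formyl member would have the lower barrier holds: the barrier in electronic energy above the separated molecules at ωB97M-V/def2-TZVP//B3LYP-D3(BJ)/def2-SVP in the gas phase for the methyl member, 14.7 kcal/mol, is higher than that for the formyl member, 13.5 kcal/mol. On the size of the gap, the blind forecast of 3.0 kcal/mol for the gap by which the formyl member would lie below the other, both barriers taken in electronic energy above the separated molecules at ωB97M-V/def2-TZVP//B3LYP-D3(BJ)/def2-SVP in the gas phase, came out 1.8 kcal/mol too large, which counts as a hit. From one member to the other, the barrier in electronic energy above the separated molecules at ωB97M-V/def2-TZVP//B3LYP-D3(BJ)/def2-SVP in the gas phase of the formyl member lies 1.2 kcal/mol below that of the methyl member.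

Now we go to the two transition states and ask how far each new bond has come. Bond orders are Wiberg bond orders in the IAO basis, at B3LYP-D3(BJ)/def2-SVP. We start with O6-C7, at the carbon that carries the varied group, and then take C9-C8 at its neighbour. The two members are about the same in the mean share of their change in bond order that the two forming bonds have made, the share of its change in bond order that C9-C8 has made and the share of its change in bond order that O6-C7 has made, all at the transition state. And the position along the path? The transition state is early in both members.

How evenly do the two new bonds move in each member? The synchronicity at the transition state of the formyl member, 0.74, is smaller than that at the transition state of the methyl member, 0.86.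

Next we look at where the step ends, with the ring closed on both boards. The reaction energy in electronic energy between the separate, relaxed molecules of the two sides at ωB97M-V/def2-TZVP//B3LYP-D3(BJ)/def2-SVP in the gas phase for the formyl member, -45.3 kcal/mol, is higher than that for the methyl member, -51.1 kcal/mol.

One pair of barriers remains for us to write beside the first, and we leave the reading of it to whoever is looking at the board. In the calculation, the barrier in electronic energy above the separated molecules at B3LYP-D3(BJ)/def2-SVP in the gas phase for the formyl member, 8.1 kcal/mol, is lower than that for the methyl member, 9.9 kcal/mol.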